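Start with the left side of `CC(C)Oc1cc[c:8]2c(c1)[c:9]([C:7](=[O:1])[O-:3])[n:4][o:5]2>>CC(C)Oc1cc[c:8]([O-:5])c([C:9]#[N:4])c1.[C:7](=[O:1])=[O:3]`. C9 carries the carboxylate group, built from C7, O1 and O3, with the negative charge drawn on O3. C9 is also bonded to N4, N4 to O5, and O5 to C8 of the benzene ring, and that ring bears an isopropoxy group as well. Now look at the right side. C9 and N4 make up a cyano group, O5 stands on C8 with the negative charge, and C7 has left as carbon dioxide. So two bonds must break: C7-C9 and N4-O5.

The step drawn here, read from left to right, is a Kemp decarboxylation, in which a 1,2-benzisoxazole-3-carboxylate loses carbon dioxide as the N-O bond breaks, drawn as one step.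

How high is the barrier of this step? And when you say "the barrier", which kind of energy do you mean, and counted from where? Keep one convention in mind: unless the sentence names something else, read every energy as electronic energy at ωB97M-V/def2-TZVP on geometries from B3LYP-D3(BJ)/ma-def2-SVP (with p functions on hydrogen) in a conductor-like polarizable continuum model of acetonitrile and every barrier as measured from the reactant at its lowest located minimum; the geometries were optimised in that medium too.

The calculation gives this saddle point a barrier of 30.7 kcal/mol in electronic energy above the reactant at its lowest located minimum at ωB97M-V/def2-TZVP//B3LYP-D3(BJ)/ma-def2-SVP (with p functions on hydrogen) in a conductor-like polarizable continuum model of acetonitrile. What happens once the vibrations enter? With zero-point energy you arrive at a barrier of 27.7 kcal/mol in electronic energy with zero-point energy above the reactant at its lowest located minimum at ωB97M-V/def2-TZVP//B3LYP-D3(BJ)/ma-def2-SVP (with p functions on hydrogen) in a conductor-like polarizable continuum model of acetonitrile. The next kind is enthalpy, and there you find a barrier of 28.2 kcal/mol in enthalpy above the reactant at its lowest located minimum at ωB97M-V/def2-TZVP//B3LYP-D3(BJ)/ma-def2-SVP (with p functions on hydrogen) in a conductor-like polarizable continuum model of acetonitrile.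

What, then, is a free energy of activation? It is the quantity that sets how fast molecules cross the saddle point at a chosen temperature and standard state. With harmonic vibrations, the step has a barrier of 27.0 kcal/mol in free energy (harmonic, 1 atm) above the reactant at its lowest located minimum at ωB97M-V/def2-TZVP//B3LYP-D3(BJ)/ma-def2-SVP (with p functions on hydrogen) in a conductor-like polarizable continuum model of acetonitrile. And the low modes? Grimme's treatment of them gives a barrier of 27.2 kcal/mol in free energy (low modes after Grimme, 1 atm) above the reactant at its lowest located minimum at ωB97M-V/def2-TZVP//B3LYP-D3(BJ)/ma-def2-SVP (with p functions on hydrogen) in a conductor-like polarizable continuum model of acetonitrile. What about the standard state? The harmonic treatment in the other standard state gives a barrier of 27.0 kcal/mol in free energy (harmonic, 1 M) above the reactant at its lowest located minimum at ωB97M-V/def2-TZVP//B3LYP-D3(BJ)/ma-def2-SVP (with p functions on hydrogen) in a conductor-like polarizable continuum model of acetonitrile. Grimme's treatment in that same standard state gives a barrier of 27.2 kcal/mol in free energy (low modes after Grimme, 1 M) above the reactant at its lowest located minimum at ωB97M-V/def2-TZVP//B3LYP-D3(BJ)/ma-def2-SVP (with p functions on hydrogen) in a conductor-like polarizable continuum model of acetonitrile.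

From where is all this counted? The left side holds one molecule, `CC(C)Oc1ccc2onc(C(=O)[O-])c2c1`, so there are no two partners to bring together. Now take the end of the path itself as the zero, and you find a barrier of 30.7 kcal/mol in electronic energy above the minimum at the reactant end of the path at ωB97M-V/def2-TZVP//B3LYP-D3(BJ)/ma-def2-SVP (with p functions on hydrogen) in a conductor-like polarizable continuum model of acetonitrile.

Where does the step lead? The step has a reaction energy of -21.6 kcal/mol in electronic energy between the minima at the two ends of the path at B3LYP-D3(BJ)/ma-def2-SVP (with p functions on hydrogen) in a conductor-like polarizable continuum model of acetonitrile. The path shows a reaction energy of -22.6 kcal/mol in electronic energy between the minima at the two ends of the path at ωB97M-V/def2-TZVP//B3LYP-D3(BJ)/ma-def2-SVP (with p functions on hydrogen) in a conductor-like polarizable continuum model of acetonitrile.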